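The methoxymethyl member: `COC/[N:6]=[C:3](C)/[CH:4]=[C:2](/C)[O:8][C:1](C)=O>>COC[N:6](/[C:3](C)=[CH:4]\[C:2](C)=[O:8])[C:1](C)=O`. The ethyl member: `CC/[N:6]=[C:3](C)/[CH:4]=[C:2](/C)[O:8][C:1](C)=O>>CC[N:6](/[C:3](C)=[CH:4]\[C:2](C)=[O:8])[C:1](C)=O`. The pair shown is made of two reactions of a single class: from left to right as drawn, a 1,5-shift of an acyl group from oxygen to nitrogen each time.

The single change between the two structures is the group on N6: a methoxymethyl group in the methoxymethyl member, an ethyl group in the ethyl member. In the methoxymethyl group, a methylene carbon is bonded to N6 and bears an oxygen with a methyl group on it; in the ethyl group, the methylene carbon on N6 bears a methyl group directly. In each member, the left-hand side is an open chain of N6, C3, C4, C2 and O8, with the acetyl group on O8 through its carbonyl carbon C1. The right-hand side is an open chain of the same atoms, with the acetyl group on N6, which makes N6 an amide nitrogen, and with a ketone at C2. In both members, N6-C1 is the new bond and O8-C1 is lost. Along the chain, N6-C3 drops to a single bond, C3-C4 rises to a double bond, C4-C2 drops to a single bond, and C2-O8 rises to a double bond. On each side, the changed group sits directly on N6, an atom whose bonds change.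

Which member has the lower, that is the more negative, reaction energy is said only for differences above 1.0 kcal/mol; the level B3LYP-D3(BJ)/def2-SVP and electronic energy are common to the four reaction energies; in the solvent model no structure is relaxed again: reactants and products stand as optimised in the gas phase; right-hand side less left-hand side, taken between the reactant and the product, each at its lowest located minimum: that is either member's reaction energy. The methoxymethyl member has a reaction energy of -14.1 kcal/mol in the gas phase, the ethyl member one of -11.5 kcal/mol; the methoxymethyl member's reaction energy is the lower of the two, by 2.6 kcal/mol. The reaction energies in a conductor-like polarizable continuum model of acetonitrile are -16.3 kcal/mol (the methoxymethyl member) and -14.0 kcal/mol (the ethyl member); the methoxymethyl member's reaction energy is the lower of the two, by 2.3 kcal/mol. Run the ethyl member's reaction forwards and the methoxymethyl member's backwards, on paper: the energy of that exchange is the ethyl member's reaction energy less the methoxymethyl member's. The shifts from the gas phase to the conductor-like model of acetonitrile are -2.2 kcal/mol (the methoxymethyl member) and -2.5 kcal/mol (the ethyl member); the difference between the two changes by 0.3 kcal/mol, from +2.6 kcal/mol to +2.3 kcal/mol. Within the class (168 counted pairs from 147 reactions), one reaction energy shifts by 2.0 kcal/mol and a pair's difference by 1.1 kcal/mol (median sizes); in eight pairs out of ten the difference changes by 2.2 kcal/mol at most; ranking is possible in the gas phase for 107 pairs: in the conductor-like model of acetonitrile the ranking comes out the same in 82, opposite in 2, too close to call in 23; this pair is part of that count. On a further pair from this class, estimate the difference in the conductor-like model of acetonitrile by the one in the gas phase; eight times out of ten the two lie within 2.2 kcal/mol; in 82 of the 107 ranked pairs the lower member stays the same; for a single reaction energy the median shift is 2.0 kcal/mol, above the difference's 1.1 kcal/mol yet under two times that; the counts compare one setting with the other and give no verdict on the continuum model. In this pair the difference changes by 0.3 kcal/mol, within the rule's 2.2 kcal/mol; the ranking is the same both times: the methoxymethyl member lies lower in the gas phase and in the conductor-like model of acetonitrile.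

How often such an estimate holds was counted on some computed cases of the class; for further cases it may hold less often.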